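In `FC[C:4](CF)=[O+:1][O-:9].CC[OH:7]>>CC[O:7][C:4](CF)(CF)[O:1][OH:9]`, which bonds have to be made and broken, and between which atoms?

Two bonds have to be made, C4-O7 between the carbonyl carbon and the alcohol oxygen, and O9-H7 between the terminal oxygen and the alcohol's hydrogen, and one has to be broken, O7-H7 of the alcohol. As drawn, from left to right, this step is an addition of the O-H bond of a single water or alcohol molecule across a carbonyl oxide, computed in the gas phase.

On the left stand two molecules. The first is the carbonyl oxide `[O-:9][O+:1]=[C:4](CF)CF`, a chain of C4, O1 and O9 with C4 double-bonded to O1; O1 bears the formal plus charge and the terminal O9 the formal minus charge. C4 carries two fluoromethyl groups, alike as drawn. The second is ethanol, `CC[OH:7]`, with an ethyl group on O7. On the right stands one molecule, `CC[O:7][C:4](CF)(CF)[O:1][OH:9]`. There C4-O1 drops to a single bond, and neither O1 nor O9 bears a formal charge. O7 is an ether oxygen between the ethyl group and C4, and O1 and O9 with H7 make up a hydroperoxy group on C4.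

Throughout this class two molecules become one; everything here is at B3LYP-D3(BJ)/def2-SVP in the gas phase, the geometries and harmonic frequencies too; each reaction energy is the difference between the separate, relaxed molecules of the two sides: what the product side has, less what the reactant side has; 298.15 K, every species an ideal gas at 1 atm; the entropy term means minus the temperature times the entropy of the product side less that of the reactant side, so lost entropy shows as a plus. This step's reaction energy: -50.5 kcal/mol in electronic energy, -34.6 kcal/mol in free energy; the correction is +15.9 kcal/mol. The entropy term alone comes to +13.1 kcal/mol: the product is one molecule where two moved and turned freely, and that motion is now vibration; the remaining +2.8 kcal/mol of the correction comes from zero-point energy and thermal enthalpy. Across all classes, over 30,148 computed steps in which two molecules become one (none larger than 28 non-hydrogen atoms), the middle one of the corrections is +18.1 kcal/mol; four in five stay between +16.0 kcal/mol and +19.8 kcal/mol; for a step whose class is not counted, that gives the rule by the count of molecules: electronic reaction energy plus 18.1 kcal/mol, margin 2.1 kcal/mol. That count is mostly of cycloadditions, though, and a whole class of any kind can lie outside its margin, often at about 15 kcal/mol. Narrowed to this class (124 counted steps) the median correction is +15.6 kcal/mol and four in five fall between +13.7 kcal/mol and +16.6 kcal/mol; this step lies inside that range. For a further step of the class: add 15.6 kcal/mol to its electronic reaction energy to obtain the one in free energy; margin 1.9 kcal/mol, and at least four in five of the counted corrections lie that near the median; the margins told here describe the correction's spread, not the reaction energy's accuracy. On this step the rule by the count of molecules gives -32.4 kcal/mol against -34.6 kcal/mol computed: 2.2 kcal/mol apart, outside the count's margin of 2.1 kcal/mol. Worked with the class's median, -50.5 kcal/mol plus 15.6 kcal/mol comes to -34.9 kcal/mol, which lies 0.3 kcal/mol from the computed -34.6 kcal/mol, inside the class's margin of 1.9 kcal/mol; of the two the class's rule lands nearer.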